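What does the forecaster have on the board? It sees the two structures, the bonds that change, the level, the medium and what is asked; it sees none of the computed numbers. We take the same seat for a moment and draw the step: `[H]/N=C(\O)[CH:7]=[CH2:6].C[NH:1][CH3:4]>>[H]/N=C(\O)[CH:7]([CH2:6][NH:1]C)[CH3:4]`. Partner A is `C[NH:1][CH3:4]`, which bears N1 and C4, and partner B is `[H]/N=C(\O)[CH:7]=[CH2:6]`, which bears C6 and C7.

Let us read the drawing slowly. N1 carries one hydrogen and two methyl groups, and C4 is one of those methyl carbons. C6 is the methylene end of the alkene and C7 is its internal carbon, which also carries a carbon with a hydroxyl group and an imine nitrogen. On the right of the arrow, C7 carries C4 as a methyl group and C6 carries N1, which keeps its hydrogen and its other methyl group. Two bonds form, C4-C7 and N1-C6. C4-N1 breaks, and C7-C6 drops to a single bond. The reacting atoms N1, C4, C7 and C6 make up a ring of four atoms at the transition state.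

Here is how the forecaster went on. The forecaster reasoned that such a ring would force C4 to be bonded on two sides at once. It expected poor orbital overlap in either partial bond. It expected the electronic cost to stand above that of a simple nucleophilic addition. The group on C7 should polarise the alkene and leave C6 somewhat electrophilic, and the nitrogen lone pair should be able to begin the N1-C6 bond. The methyl transfer should have no such help, and the forecaster thought nitrogen a poor leaving group for it. It guessed a value for the barrier on that reasoning. It expected C4-N1 to be stretched beyond its normal length at the saddle point. It expected N1-C6 to be still long there and the nitrogen-carbon addition to run a bit ahead of the methyl shift. The forecaster pictured both partial bonds as about equally made and concluded that the transition state should be central.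

Now the calculation. The saddle point shows a single imaginary frequency of 585i cm-1. How high does that structure stand? Barriers are counted from the complex of the two partners; unless something else is named they are given in electronic energy, in the gas phase, at ωB97M-V/def2-TZVP//B3LYP-D3(BJ)/def2-SVP. Starting from the separated molecules, we have a barrier in electronic energy above the separated molecules at B3LYP-D3(BJ)/def2-SVP in the gas phase that comes to 58.3 kcal/mol. Our main figure comes out as a barrier in electronic energy above the complex of the two partners at ωB97M-V/def2-TZVP//B3LYP-D3(BJ)/def2-SVP in the gas phase that comes to 68.1 kcal/mol. The blind forecast of 62.0 kcal/mol for the barrier in electronic energy above the complex of the two partners at ωB97M-V/def2-TZVP//B3LYP-D3(BJ)/def2-SVP in the gas phase lies 6.1 kcal/mol under the calculated value.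

What does the climb pay for? The electronic distortion energy of partner A at B3LYP-D3(BJ)/def2-SVP in the gas phase, 63.0 kcal/mol, is larger than that of partner B, 35.9 kcal/mol. Set against these stands an electronic interaction energy of -40.5 kcal/mol between the two distorted partners at the transition state at B3LYP-D3(BJ)/def2-SVP in the gas phase.

Which way does the charge run? Charges are IAO charges and bond orders are Wiberg bond orders in the IAO basis, at B3LYP-D3(BJ)/def2-SVP. For the orbitals of the two partners, the gap from the HOMO of partner A to the LUMO of partner B at B3LYP-D3(BJ)/def2-SVP, 4.8 eV, is smaller than the gap from the HOMO of partner B to the LUMO of partner A at B3LYP-D3(BJ)/def2-SVP, 8.5 eV. Between the molecules, partner A has given up 0.27 e of charge at the transition state, and partner B has taken up 0.27 e of charge at the transition state. The nitrogen shows a charge of -0.38 e on N1 at the reactant end of the path and a charge of -0.23 e on N1 at the transition state. The internal alkene carbon shows a charge of -0.18 e on C7 at the reactant end of the path and a charge of -0.31 e on C7 at the transition state.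

Now the lengths, bond by bond. For the breaking bond the calculation has a C4-N1 distance of 1.45 Å at the reactant end of the path and then a C4-N1 distance of 2.07 Å at the transition state. The forecast of 2.15 Å for C4-N1 is 0.08 Å longer than the calculated value and counts as a hit. For the new nitrogen-carbon bond there are two figures: an N1-C6 distance of 1.46 Å at the product end of the path and an N1-C6 distance of 1.49 Å at the transition state. The forecast of 1.95 Å for N1-C6 is 0.46 Å longer than the calculated value. The remaining new bond has a C4-C7 distance of 2.40 Å and a C4-C7 distance of 1.53 Å at the product end of the path. The motion across the saddle adds its own view: of the stretching of the three forming and breaking bonds in the imaginary mode, C4-N1 makes up 65%, and of the stretching of the three forming and breaking bonds in the imaginary mode, C4-C7 makes up 32%.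

How far have the bonds come? The bond order of C4-C7 at the transition state, 0.42, is smaller than that of N1-C6, 0.94. In terms of progress, N1-C6 has made 91% of its change in bond order at the transition state, C4-N1 has made 58% of its change in bond order, and C4-C7 has made 42% of its change in bond order. The forming bonds are thus less equally made than the forecaster pictured, with N1-C6 well ahead of C4-C7. The three forming and breaking bonds have made 64% of their change in bond order on average. The three bonds show a synchronicity of 0.78 at the transition state. The blind forecast that the transition state would be central does not hold: this is a late transition state.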